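`C[NH:3][C:6](=O)[N:7]=[CH2:8]`

Which bonds have to be made and broken among N3, C6, N7 and C8 in `C[NH:3][C:6](=O)[N:7]=[CH2:8]>>C[NH:3][CH2:8][N:7]=[C:6]=O`? Sorted by what happens to the bonds, this step stands with steps that start from one molecule, from a public data set, recomputed at one level, in which likewise a carbon-nitrogen bond forms, a carbon-nitrogen bond breaks, a carbon-nitrogen single bond becomes a double bond and a carbon-nitrogen double bond becomes a single bond. The class takes in which changing bonds share an atom and leaves out all else in a structure; in size the members go up to 10 non-hydrogen atoms.

What does the reactant hold at these atoms? C6 is a carbonyl carbon, with a double bond to its oxygen and single bonds to N3 and N7: the molecule is a urea. N3 is an amino nitrogen carrying a methyl group and one hydrogen. N7 carries no hydrogen and has a double bond to C8, a methylene end with two hydrogens.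

Which bonds change, and how? C8-N3 forms and N3-C6 breaks. C8-N7 drops to a single bond, and N7-C6 rises to a double bond.

How are the reacting atoms arranged at the saddle point? N3, C6, N7 and C8 form a ring of four atoms there.

What is new in the product? It is an isocyanate: C6 bears two double bonds, one to N7 and one to its oxygen. N7 bears C8 through a single bond. C8 is now a methylene carbon between N7 and N3, and N3 bears C8 beside its methyl group and hydrogen.

One level throughout, B3LYP-D3(BJ)/def2-SVP, gas phase, geometries and harmonic frequencies included; in this class one molecule passes through the saddle point; each barrier is taken from the minimum at the reactant end of the path. Vibrations keep half a quantum each even at absolute zero: the zero-point energy; its change on the way to the saddle point goes into the barrier. In electronic energy the barrier is 49.6 kcal/mol, with zero-point energy 48.8 kcal/mol: this step's correction comes to -0.8 kcal/mol. 99 of this class's steps give a median correction of -1.6 kcal/mol; their middle four fifths span -2.5 kcal/mol to -0.8 kcal/mol; the step told here lies at the upper end of that range. The rule to carry over: electronic barrier less 1.6 kcal/mol gives the barrier with zero-point energy, within 0.9 kcal/mol for at least four in five counted steps. Applied here the rule yields 48.0 kcal/mol, the calculation 48.8 kcal/mol; that leaves 0.8 kcal/mol, which is inside the margin.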